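Look at the reacting atoms in this step, `C1CC(C2([S@H+:7][SiH2-:6])CC2)C1>>C1CC(C2([S:7][SiH3:6])CC2)C1`: S7 carries H7, Si6 and one carbon of a three-membered ring, and that ring carbon also bears a cyclobutyl group.

As drawn, from left to right, this step is a shift of a hydrogen from sulfur to silicon in the Lewis adduct of a silylene with a single thiol molecule, the second half of the insertion into the S-H bond, computed in the gas phase.

What do you see on Si6? Two hydrogens and a formal negative charge, while S7, with its three bonds, bears the formal positive charge. The reactant is neutral overall, with its two opposite charges on neighbouring atoms.

Now the other side: what is the product? It is a molecule with no formal charges, in which S7 has two bonds, one to Si6 and one to the ring carbon, and Si6 carries three hydrogens.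

Which bonds are new, and which are gone? Si6-H7 forms and S7-H7 breaks: H7 passes from S7 to Si6.

By reaction energy is meant the difference between the reactant and the product, each at its lowest located minimum; electronic energies in the gas phase are used throughout; one set of geometries, optimised at B3LYP-D3(BJ)/def2-SVP, serves both levels.

The reaction energy of this step is -43.2 kcal/mol at B3LYP-D3(BJ)/def2-SVP, -44.0 kcal/mol at ωB97M-V/def2-TZVP, a shift of -0.8 kcal/mol.

Over 141 counted steps of this class, the median shift is -1.7 kcal/mol and eight of ten fall between -2.5 kcal/mol and -0.9 kcal/mol; this step, one of those counted, lies over that span.

Given a further step of the class, the reaction energy at ωB97M-V/def2-TZVP is estimated as the one at B3LYP-D3(BJ)/def2-SVP less 1.7 kcal/mol, with a margin of 0.8 kcal/mol, that span's farthest reach from its median; what the margin covers is the shift's spread among the counted steps, not the error of either level.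

Applied to this step, the rule turns -43.2 kcal/mol into -44.9 kcal/mol (less 1.7 kcal/mol); the value computed at ωB97M-V/def2-TZVP is -44.0 kcal/mol, 0.9 kcal/mol away, outside the margin; without the median shift the two values lie 0.8 kcal/mol apart: on this step the rule widens the gap.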